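`CC(=O)[N-:5][N+:2](C)=[CH2:4].COC[C:8]#[CH:7]`

Let us start with the bonds. C4-C7 forms and N5-C8 forms, and those are the two new bonds of this step. On the left of the board we have `CC(=O)[N-:5][N+:2](C)=[CH2:4]`, where N2 carries the positive formal charge, a methyl group and the methylene end C4, while its neighbour N5 carries the negative formal charge and the acetyl group. On the right we have the alkyne `COC[C:8]#[CH:7]`, with C7 as the terminal carbon and C8 bearing the methoxymethyl group. The methylene carbon meets the terminal carbon, and the acylated nitrogen meets the substituted carbon. C4-N2 drops to a single bond. C7-C8 is drawn triple in the alkyne and double in the product. What we draw at the end is `COC[C:8]1=[CH:7][CH2:4][N:2](C)[N:5]1C(C)=O`, a five-membered ring made of two nitrogens and three carbons.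

That much we read off the drawing. Now we need energies, and we have to say what kind we mean: what follows is electronic energy at B3LYP-D3(BJ)/def2-SVP in the gas phase wherever nothing else is named, with each barrier counted from the separated molecules. All structures come from that one optimisation, and every other level we mention is a single point on them.

How high is the saddle point above the two separate molecules? At the geometry's own level we find a barrier of 6.6 kcal/mol in electronic energy above the separated molecules at B3LYP-D3(BJ)/def2-SVP in the gas phase. And what does closing the ring return? Here the computed answer is a -66.9 kcal/mol reaction energy in electronic energy between the separate, relaxed molecules of the two sides at B3LYP-D3(BJ)/def2-SVP in the gas phase.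

How far does the barrier depend on the level we name with it? We keep the dispersion-corrected treatment and exchange the basis set, which yields a barrier of 5.6 kcal/mol in electronic energy above the separated molecules at B3LYP-D3(BJ)/6-31G(d)//B3LYP-D3(BJ)/def2-SVP in the gas phase. Against our starting value, in electronic energy in the gas phase, the change from B3LYP-D3(BJ)/def2-SVP to B3LYP-D3(BJ)/6-31G(d)//B3LYP-D3(BJ)/def2-SVP moves the barrier, counted from the separated molecules, by 0.9 kcal/mol, which counts as about the same.

Next we stay with that second basis set and leave the dispersion correction out. The single points now show a barrier of 13.3 kcal/mol in electronic energy above the separated molecules at B3LYP/6-31G(d)//B3LYP-D3(BJ)/def2-SVP in the gas phase. Written as a shift, in electronic energy in the gas phase, the change from B3LYP-D3(BJ)/def2-SVP to B3LYP/6-31G(d)//B3LYP-D3(BJ)/def2-SVP raises the barrier, counted from the separated molecules, by 6.7 kcal/mol.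

The remaining level on our board differs in both respects, and with it we obtain a barrier of 11.8 kcal/mol in electronic energy above the separated molecules at ωB97M-V/def2-TZVP//B3LYP-D3(BJ)/def2-SVP in the gas phase. For the reaction as a whole it comes with a -65.1 kcal/mol reaction energy in electronic energy between the separate, relaxed molecules of the two sides at ωB97M-V/def2-TZVP//B3LYP-D3(BJ)/def2-SVP in the gas phase. Set beside the geometry's own level, in electronic energy in the gas phase, the change from B3LYP-D3(BJ)/def2-SVP to ωB97M-V/def2-TZVP//B3LYP-D3(BJ)/def2-SVP raises the barrier, counted from the separated molecules, by 5.3 kcal/mol.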